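Student: Can you take me through this step, `C(CC[C@H](C)CC)Cc1oc(c(C)c([c:2]1)OC[CH:9]=[CH2:1])=O>>C(CCCc1[c:2]2c(c(c(=O)o1)C)OC[CH:9][CH2:1]2)[C@H](C)CC`?

Tutor: At the transition state, how close are the two carbons that bond, and how large is the barrier? Read the drawing first. C2 is the ring carbon carrying the radical. One neighbour bears the branched alkyl chain, and the other bears the oxygen of the allyl group. Beyond that oxygen come a methylene, then C9, then the terminal C1. Read left to right, the step is a six-membered ring closure by an aryl radical on an allyl group.

One bond forms, C1-C2. C1-C9, a double bond in the reactant, falls to a single bond. The new ring runs through C2, C1, C9, the methylene, the oxygen and the ring carbon bearing it, and in the product the radical sits on C9.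

Now the open questions. How long is the forming bond at the saddle point? And what has become of C1-C9 there? The optimised structure shows C1-C2 measuring 2.34 Å at the transition state and C1-C9 measuring 1.34 Å at the saddle. For comparison, the allyl double bond shows C1-C9 at 1.32 Å in the path's first minimum. The closed ring has C1-C2 measuring 1.52 Å at the path's end and C1-C9 measuring 1.48 Å at the product end.

That leaves the energies. For these, the zero is the starting minimum, with gas-phase electronic energy. The source of both geometries and energies is OrbMol v2, which is a neural network potential. How high is the climb to that structure? The calculation yields a barrier of 7.6 kcal/mol. And where does the step finish? Closing the ring comes with a -40.0 kcal/mol reaction energy, between the minima at either end. The barrier is that of one initial conformer. The potential approximates ωB97M-V/def2-TZVPD.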